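How high is the barrier of this step, and how far does that number depend on the calculation behind it?

Start with the drawing and the groups on the reacting atoms: `CC(=O)[N-:4][N+:7](C)=[CH2:8].c1cncc([C:2]#[CH:9])c1>>CC(=O)[N:4]1[N:7](C)[CH2:8][C:2](c2cccnc2)=[CH:9]1`. The step drawn here, read from left to right, is a 1,3-dipolar cycloaddition of an azomethine imine to an alkyne.

The first molecule, `CC(=O)[N-:4][N+:7](C)=[CH2:8]`, offers a chain of three reacting atoms: N4, N7 and C8. N4 carries the formal negative charge and bears an acetyl group through its carbonyl carbon. N7 carries the formal positive charge and bears a methyl group; it is bonded to N4 by a single bond and to C8 by a double bond. C8 is a methylene end with two hydrogens. The second molecule, `c1cncc([C:2]#[CH:9])c1`, is a terminal alkyne whose triple bond joins C2 and C9. C9 bears one hydrogen. C2 bears a pyridine ring, attached at a ring carbon that has one other ring carbon between it and the ring nitrogen.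

Two bonds form between the molecules: C8-C2 joins the methylene end to the carbon bearing the pyridine ring, and N4-C9 joins the acetylated nitrogen to the terminal carbon. C8-N7 drops to a single bond, and C2-C9 is drawn as a double bond on the right-hand side. The product, `CC(=O)[N:4]1[CH:9]=[C:2](c2cccnc2)[CH2:8][N:7]1C`, has a new five-membered ring with both nitrogens in it, and it carries no formal charges. C8 is now a ring methylene, while C2 with its pyridine ring and C9 with its hydrogen stand at the two ends of the ring's double bond.

On geometries from B3LYP-D3(BJ)/def2-SVP throughout: electronic energies in the gas phase, with barriers from the separated molecules. +3.7 kcal/mol: by so much this step's barrier moves from B3LYP-D3(BJ)/def2-SVP, 7.7 kcal/mol, to B3LYP-D3(BJ)/def2-TZVP, 11.4 kcal/mol. The moves of 392 steps computed alike in its class have the median +4.2 kcal/mol; eight of ten of those steps lie between +3.2 kcal/mol and +5.2 kcal/mol: this step lies inside that span. Take the barrier at B3LYP-D3(BJ)/def2-SVP of a next step computed alike and add the median of its class; the barrier at B3LYP-D3(BJ)/def2-TZVP should lie within 1.0 kcal/mol of that: among the steps counted the allowance covered eight of ten or more. With no median added, this step's two barriers, 7.7 kcal/mol and 11.4 kcal/mol, are 3.7 kcal/mol apart; the sum with the median, 11.9 kcal/mol, is 0.5 kcal/mol off, within the allowance. This step is itself among the 392 steps counted.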